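Question: in `C=CC[N+:2](=[CH2:6])[O-:9].FC(F)(F)[C:3]#[CH:8]>>C=CC[N:2]1[CH2:6][C:3](C(F)(F)F)=[CH:8][O:9]1`, which bonds change between which atoms, and how high is the barrier of the step?

In the nitrone `C=CC[N+:2](=[CH2:6])[O-:9]`, N2 carries an allyl group, the oxygen O9 and a doubly bonded methylene end, C6; N2 bears the formal positive charge and O9 the formal negative one. In the alkyne `[CH:8]#[C:3]C(F)(F)F`, a triple bond joins C3 to C8; C3 carries a trifluoromethyl group and C8 carries one hydrogen. As drawn, from left to right, this step is a 1,3-dipolar cycloaddition of a nitrone to an alkyne.

The three atoms C6, N2 and O9 of the nitrone meet the two atoms C3 and C8 of the alkyne, and two neutral molecules become one. Two bonds form: C6-C3 joins the methylene end to the carbon bearing the trifluoromethyl group, and O9-C8 joins the oxygen to the carbon bearing the hydrogen. C6-N2 drops to a single bond. C3-C8 drops to a double bond. At the saddle point the reacting atoms form a ring of five atoms.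

The drawn product holds a new ring of five atoms, which runs N2, C6, C3, C8, O9 and back to N2, with its one double bond between C3 and C8. N2 and O9 now bear no formal charge. No bond of the allyl group changes as drawn, and its terminal double bond stands on both sides of the reaction, away from the new ring.

Both barriers are electronic energies in the gas phase, counted from the complex of the two partners, on geometries from B3LYP-D3(BJ)/def2-SVP. The two molecules first bind to a complex that lies 8.2 kcal/mol below them at B3LYP-D3(BJ)/def2-SVP; from the separated molecules the saddle point stands at 1.1 kcal/mol: the barriers here count from the complex, where the climb starts. The depth of the complex is no sharp number here: in a double-zeta basis close partners borrow each other's basis functions, and that lowers both the complex and the transition state by a few kcal/mol against the separated molecules. The barrier of this step: 9.3 kcal/mol at B3LYP-D3(BJ)/def2-SVP; 12.2 kcal/mol at ωB97M-V/def2-TZVP; the move, +2.9 kcal/mol. Its class, 230 steps computed alike, has a median of +2.4 kcal/mol for that change, with eight of ten from +0.8 kcal/mol to +3.4 kcal/mol: this step lies inside that span. A next step of this class computed alike: its barrier at B3LYP-D3(BJ)/def2-SVP plus the class's median, give or take 1.6 kcal/mol, is what to expect at ωB97M-V/def2-TZVP: it held in eight of ten or more of these steps. This step's own sum, 11.7 kcal/mol, misses its barrier at ωB97M-V/def2-TZVP by 0.5 kcal/mol: within the allowance; taken as it is, the barrier at B3LYP-D3(BJ)/def2-SVP misses that at ωB97M-V/def2-TZVP by 2.9 kcal/mol; this step is itself among the 230 steps counted.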